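In `CCC[N:6]([C:4](C)=[O:2])[Si:3](C)(C)C` the nitrogen N6 carries three groups: a propyl chain, a trimethylsilyl group through Si3, and an acetyl group through C4. The acetyl carbon C4 bears a methyl group and a double bond to the oxygen O2, so the molecule is an amide with silicon on its nitrogen. O2 has C4 as its one neighbour, and it stands two bonds from N6 along the chain N6, C4, O2. Si3 carries three methyl groups and has N6 as its fourth neighbour. No atom bears a formal charge, and no ring is drawn anywhere in the molecule.

The reaction as drawn is `CCC[N:6]([C:4](C)=[O:2])[Si:3](C)(C)C>>CCC/[N:6]=[C:4](\C)[O:2][Si:3](C)(C)C`. Both sides contain the same set of atoms, so the two structures are isomers. On the right-hand side Si3 has O2 as its fourth neighbour, N6 has two neighbours, the propyl chain and C4, and C4 has a double bond to N6 and a single bond to O2. The propyl chain remains on N6 and the methyl group remains on C4. Every carbon-carbon bond and every silicon-methyl bond is the same on both sides, and no hydrogen changes place. The silyl group has therefore shifted from the nitrogen to the oxygen of the same acetyl unit. Si3-O2 forms and Si3-N6 breaks, so one bond to silicon replaces another. In the same step N6-C4 rises to a double bond and C4-O2 drops to a single bond. Si3 keeps four neighbours on both sides, and the product, a silyl imidate, also bears no formal charge.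

No structure was relaxed in a solvent: each number there rests on single points at the gas-phase geometries and is set against the gas phase; energies are electronic, at B3LYP-D3(BJ)/def2-SVP, the barrier counted from the minimum at the reactant end of the path; 0.5 kcal/mol or less counts as about the same. In the calculation, this transfer of Si3 from N6 to O2 has a barrier of 18.0 kcal/mol in the gas phase. The conductor-like model raises the barrier by 1.1 kcal/mol in acetonitrile and raises it by 0.5 kcal/mol in toluene: the second counts as about the same as in the gas phase. SMD raises the barrier by 0.4 kcal/mol in acetonitrile and lowers it by 0.1 kcal/mol in toluene: both count as about the same as in the gas phase. For acetonitrile SMD leaves the barrier 0.7 kcal/mol below the conductor-like model's, the larger of the two gaps between the models. The charges are IAO charges. The labelled atoms are the silicon Si3 of the trimethylsilyl group, the nitrogen N6, the acetyl carbon C4 and the oxygen O2: Si3-O2 forms, Si3-N6 breaks, N6-C4 rises to a double bond and C4-O2 drops to a single bond. The labelled atoms bear about as much charge, whatever its sign, at the transition state as at the reactant end of the path. In every 100 steps computed alike whose labelled atoms bear about as much charge, signs aside, at the transition state, acetonitrile in the conductor-like model lowers the barrier in 51, raises it in 16 and leaves it about the same in 33: this step belongs to the 16 with the higher barrier; in SMD acetonitrile leaves this step's barrier about the same.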